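Reading the groups at the reacting atoms straight off the drawing: `C[N-:2][N+:5]#[C:7]C(F)(F)F.CC(=O)[C:9](C)=[CH2:3]>>CC(=O)[C@@:9]1(C)[C:7](C(F)(F)F)=[N:5][N:2](C)[CH2:3]1`. C7 carries a trifluoromethyl group and N2 carries a methyl group. N5 stands between them with no substituent of its own, bonded to N2 and C7 alone. On the other molecule, C9 carries a methyl group and an acetyl group, whose carbonyl carbon is bonded directly to C9. C3 is the bare methylene end, with two hydrogens and nothing else.

As drawn, from left to right, this step is a 1,3-dipolar cycloaddition of a nitrile imine to an alkene.

Going through it atom by atom. The nitrile imine is `C[N-:2][N+:5]#[C:7]C(F)(F)F`: the formal negative charge is drawn on N2, the formal positive charge on N5, and C7 and N5 are joined by a triple bond. The alkene is `CC(=O)[C:9](C)=[CH2:3]`: its double bond runs between C9 and C3, and the carbonyl of the acetyl group stands right next to that double bond.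

The product is `CC(=O)[C@@:9]1(C)[C:7](C(F)(F)F)=[N:5][N:2](C)[CH2:3]1`, a five-membered ring that runs C9, C7, N5, N2, C3 and back to C9. Both formal charges are gone in this drawing.

Two bonds form. C7-C9 forms, joining the carbon with the trifluoromethyl group to the carbon with the methyl and acetyl groups. N2-C3 forms, joining the nitrogen with the methyl group to the methylene end. Nothing is drawn as breaking outright. C9-C3 drops to a single bond. C7-N5 is triple in the nitrile imine and double in the product, and that double bond is the one drawn in the ring.

Now the substitution in the product. C9 has four carbon neighbours: C7, C3, its methyl carbon and the carbonyl carbon of the acetyl group. It is drawn with a defined configuration. C7 keeps its trifluoromethyl group and N2 keeps its methyl group. C3 is a ring methylene with its two hydrogens.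

At the saddle point the reacting atoms C7, N5, N2, C3 and C9 form a ring of five atoms, and the carbonyl of the acetyl group is s-cis to the reacting C9-C3 double bond.

At B3LYP-D3(BJ)/def2-SVP in the gas phase: electronic energies, counted from the complex of the two partners; a bond's progress is the share made of its change in Wiberg bond order between the path's two ends.

The step has a barrier of 6.1 kcal/mol and a reaction energy of -61.1 kcal/mol.

The saddle point in numbers: C7-C9 2.43 Å (bond order 0.20) and N2-C3 2.31 Å (bond order 0.24).

There the two forming bonds have come 22% of their way on the mean; in its class, 273 steps computed alike, the median is 23% and eight of ten lie between 19% and 26%: this step lies inside that span.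

Cut in two at their median reaction energy, -56.0 kcal/mol, these steps part so: the more downhill half has its saddle points at a median of 22%, the other half at 25%: in this class the bonds have come less far at the saddle points of the more downhill steps; this step is of the more downhill half.

Three classes computed alike, in the order of their median reaction energies, each with that median and with the median of how far the bonds have come at its saddle points: this step's own class, 273 steps: -56.0 kcal/mol, 23%; 43 steps of the kind a retro-Diels-Alder loss of an alkene from a bicyclooctadiene to an arene: -10.3 kcal/mol, 50%; 128 steps of the kind a loss of dihydrogen from a five-membered ring (a 1,4-elimination across the ring): +10.1 kcal/mol, 47%.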